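`FC[C:6]#[CH:7].Cl[B:1](Cl)[Cl:4]`

Look at the bonds that have to be made and broken, C6-B1, C7-Cl4 and B1-Cl4, in `FC[C:6]#[CH:7].Cl[B:1](Cl)[Cl:4]>>FC/[C:6](=[CH:7]/[Cl:4])[B:1](Cl)Cl`. As drawn, from left to right, this step is a haloboration of an alkyne, boron and the halogen adding to one side over four centres. What are the two molecules? On the left stands the terminal alkyne `[CH:7]#[C:6]CF`: C6 and C7 are joined by a triple bond, C7 carries one hydrogen, and C6 carries a fluoromethyl group. Its partner is boron trichloride, `Cl[B:1](Cl)[Cl:4]`, in which B1 bears three chlorine atoms, Cl4 among them. Which bonds change, and how? C6-B1 and C7-Cl4 form, and B1-Cl4 breaks. What is new in the product `FC/[C:6](=[CH:7]/[Cl:4])[B:1](Cl)Cl`? There C6-C7 is a double bond, C6 bears B1 with its two remaining chlorine atoms beside the fluoromethyl group, and C7 bears Cl4 beside its hydrogen. B3LYP-D3(BJ)/def2-SVP for energies, geometries and harmonic frequencies alike, ideal gases at 298.15 K and 1 atm each; in this class two molecules meet at the saddle point, and barriers count from the separated molecules. A free energy of activation holds more than the electronic barrier: the changes in zero-point energy and thermal enthalpy, and the entropy change times minus the temperature. This step's barrier goes from 12.6 kcal/mol in electronic energy to 24.8 kcal/mol in free energy: by +12.2 kcal/mol. By itself the entropy term is +12.1 kcal/mol: two molecules that moved freely are one unit at the saddle point, and that motion is now vibration. Over 59 counted steps of the class: a median correction of +12.3 kcal/mol, +10.4 kcal/mol to +13.9 kcal/mol for four in five; this step's correction lies inside that range. The rule to carry over: electronic barrier plus 12.3 kcal/mol gives the barrier in free energy, within 1.9 kcal/mol for at least four in five counted steps. Here: 24.9 kcal/mol by the sum, 24.8 kcal/mol by the calculation: 0.1 kcal/mol apart, inside the margin.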